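Student: Which bonds have to be made and broken in `COC(=O)[C:1](C#N)=[N+:9]=[N-:7].C[C:6]#[C:8]C=O>>COC(=O)[C@:1]1(C#N)[N:9]=[N:7][C:8](C=O)=[C:6]1C`, and how far does the barrier of this step depend on the kind of calculation?

Tutor: Two bonds have to be made, C1-C6 and N7-C8. Nothing is broken outright. C1-N9 drops to a single bond, and C6-C8 drops to a double bond. The step drawn here, read from left to right, is a 1,3-dipolar cycloaddition of a diazo compound to an alkyne.

Take the two molecules in turn. The left-hand molecule is the diazo compound, and its carbon, C1, carries two groups: a methyl ester group and a cyano group. C1 is doubly bonded to N9, which bears the formal positive charge. N9 is doubly bonded in turn to the end atom N7, which bears the formal negative charge. The right-hand molecule is the alkyne, with its triple bond between C6 and C8. C6 carries a methyl group and C8 carries a formyl group, so the two alkyne carbons are different. The reaction as drawn pairs the ends in one way: C1 is joined to the methyl-bearing C6, and N7 to the formyl-bearing C8. N9 gains no new partner, and N9-N7 is drawn as a double bond on both sides of the arrow.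

The product holds a new five-membered ring of C1, N9, N7, C8 and C6, and it carries no formal charges. C1 is now a stereocentre, with the ester and cyano groups beside its two ring bonds. C6 and C8 still bear the methyl and formyl groups, now on the ring's carbon-carbon double bond.

On geometries from B3LYP-D3(BJ)/def2-SVP throughout: electronic energies in the gas phase, with barriers from the separated molecules. At B3LYP-D3(BJ)/def2-SVP this step's barrier is 15.4 kcal/mol, at B3LYP-D3(BJ)/def2-TZVP 18.5 kcal/mol: a move by +3.1 kcal/mol. Its class, 226 steps computed alike, has a median of +2.8 kcal/mol for that change, with eight of ten from +1.8 kcal/mol to +4.6 kcal/mol: this step lies inside that span. A next step of this class computed alike: its barrier at B3LYP-D3(BJ)/def2-SVP plus the class's median, give or take 1.8 kcal/mol, is what to expect at B3LYP-D3(BJ)/def2-TZVP: it held in eight of ten or more of these steps. This step's own sum, 18.2 kcal/mol, misses its barrier at B3LYP-D3(BJ)/def2-TZVP by 0.3 kcal/mol: within the allowance.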